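`C[S@@:5](=O)[O:6][CH2:8][C:7]#[C:3]c1cccc(F)c1`

One bond has to form, C3-S5, and one has to break, C8-O6. The reaction as drawn is `C[S@@:5](=O)[O:6][CH2:8][C:7]#[C:3]c1cccc(F)c1>>C[S@@:5](=O)(=[O:6])[C:3](c1cccc(F)c1)=[C:7]=[CH2:8]`. As drawn, from left to right, this step is a [2,3] rearrangement of a propargyl sulfinate to an allenyl sulfone.

On the left, S5 carries a methyl group and a doubly bonded oxygen and is tied through O6 to the methylene carbon C8. C8 is bonded to C7, and C7 is triple-bonded to C3, which bears the fluorophenyl ring. On the right, S5 is bonded directly to C3 and still carries its methyl group, and it now holds two doubly bonded oxygens, one of which is O6. C8 is a methylene end, and the chain C3, C7, C8 is an allene, with C7 at its centre. Read off the drawing, C3-C7 drops from a triple to a double bond, C7-C8 rises to a double bond, and O6-S5 rises to a double bond. S5 and O6 stay bonded on both sides, and the new bond reaches C3, the alkyne carbon that is not attached to C8. In the transition state the reacting atoms form a ring of five atoms: S5, O6, C8, C7 and C3.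

For the path that comes now, the level is B3LYP-D3(BJ)/def2-SVP in the gas phase and the energies are given in electronic energy, unless something else is named; a barrier is counted from the minimum at the reactant end of the path. Likewise, by bond order is meant the Wiberg bond order in the IAO basis. The atoms to watch along the path are C3 with S5, and C8 with O6. 3% into the stretch of the path in which the bonds change, the electronic energy at B3LYP-D3(BJ)/def2-SVP in the gas phase stands at 19.7 kcal/mol above the minimum at the reactant end of the path; C3-S5 is 2.56 Å long (bond order 0.07), C8-O6 is 1.46 Å long (0.91).

Where on the path does the transition state lie? The transition state lies at 51% of the stretch of the path in which the bonds change. The calculation finds a 32.1 kcal/mol barrier in electronic energy above the minimum at the reactant end of the path at B3LYP-D3(BJ)/def2-SVP in the gas phase. Beside it stands a 25.9 kcal/mol barrier in electronic energy above the minimum at the reactant end of the path at ωB97M-V/def2-TZVP//B3LYP-D3(BJ)/def2-SVP in the gas phase.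

How much of the change in bond order have C3-S5 and C8-O6 made at that point? The two forming and breaking bonds have made 54% of their change in bond order at the transition state, on average: by that measure (under 40% early, over 60% late) it is central; where it lies on the way, in per cent of the stretch, is another measure. Which of the two has come further there? At the transition state, C3-S5 is further along than C8-O6. Do C3-S5 and C8-O6 change together or one after the other? Along the path C8-O6 lags behind C3-S5. The path runs in two stages through a single transition state, with no minimum between them. At which point of the stretch is each bond half changed? C3-S5 is half changed at 35% of the stretch of the path in which the bonds change, and C8-O6 is half changed at 62% of that stretch.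

The bond to look at next is C8-O6, and S5 stays in view through C3-S5. 76% into the stretch of the path in which the bonds change, the electronic energy at B3LYP-D3(BJ)/def2-SVP in the gas phase stands at 23.6 kcal/mol above the minimum at the reactant end of the path; C3-S5 is 1.92 Å long (bond order 0.66), C8-O6 is 2.10 Å long (0.20). The point at 76% of that stretch is not the path's end: its energy stands 23.4 kcal/mol above the minimum at the product end of the path. The step as a whole has a 0.2 kcal/mol reaction energy in electronic energy between the minima at the two ends of the path at B3LYP-D3(BJ)/def2-SVP in the gas phase. A basis as small as def2-SVP describes oxidised sulfur poorly. B3LYP-D3(BJ)/def2-SVP puts this step's reaction energy too high: on the same geometries ωB97M-V/def2-TZVP gives -13.2 kcal/mol. In electronic energy the step is therefore downhill, not uphill.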